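`C[C:6](Cl)=[CH2:8].Clc1ccc([C:7](=[O:9])[O:4][OH:10])cc1>>C[C@@:6]1(Cl)[CH2:8][O:10]1.Clc1ccc([C:7]([OH:9])=[O:4])cc1`

`C[C:6](Cl)=[CH2:8].C1CCC([C:7](=[O:9])[O:4][OH:10])C1>>C[C@:6]1(Cl)[CH2:8][O:10]1.C1CCC([C:7]([OH:9])=[O:4])C1`

One class holds both reactions shown: taken from left to right as drawn, either one is an epoxidation of an alkene by a peracid (the Prilezhaev reaction).

The two reactions differ in one group, the group on C7: the 4-chlorophenyl member carries a 4-chlorophenyl group there, and the cyclopentyl member carries a cyclopentyl group. The 4-chlorophenyl group is a benzene ring with a chlorine atom opposite its point of attachment; the cyclopentyl group is a saturated five-membered ring. On the left-hand side of each member stand two molecules. One is an alkene, in which C6 bears a methyl group and a chlorine atom and is doubly bonded to the methylene carbon C8. The other is a peracid, in which C7 is doubly bonded to O9 and singly bonded to O4, O4 is bonded to O10, and O10 bears H10. On the right-hand side stand an epoxide and a carboxylic acid. The epoxide is a three-membered ring. Its ring atoms are C6, C8 and O10. In both members three bonds are new on the right-hand side, C8-O10, C6-O10 and H10-O9, and two are gone, O10-H10 and O10-O4. C8-C6 drops to a single bond, O4-C7 rises to a double bond, and C7-O9 drops to a single bond. On each side the varied group stands directly on C7, an atom whose bonds change. On the right-hand side it belongs to the carboxylic acid, in a separate molecule from the epoxide ring.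

Either member's reaction energy is a difference between the separate, relaxed molecules of the two sides: right-hand side less left-hand side; neither the kind of energy nor the medium changes: each number is an electronic reaction energy in the gas phase; a difference of 1.0 kcal/mol or less is too close to call; above that, the lower reaction energy is the more negative or less positive one; the structures of reactants and products were optimised once, at B3LYP-D3(BJ)/def2-SVP, and both levels use them.

For the reaction energy at B3LYP/def2-SVP the calculation returns -49.5 kcal/mol for the 4-chlorophenyl member and -48.1 kcal/mol for the cyclopentyl member: the 4-chlorophenyl member is lower in reaction energy by 1.4 kcal/mol.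

The reaction energies at B3LYP-D3(BJ)/def2-SVP are -49.4 kcal/mol (the 4-chlorophenyl member) and -48.1 kcal/mol (the cyclopentyl member); the difference comes to 1.3 kcal/mol, and the lower value belongs to the 4-chlorophenyl member.

The cyclopentyl member's reaction energy less the 4-chlorophenyl member's equals the energy of an exchange on paper, in which the cyclopentyl member's reaction runs forwards and the 4-chlorophenyl member's backwards.

The shifts from B3LYP/def2-SVP to B3LYP-D3(BJ)/def2-SVP are +0.1 kcal/mol (the 4-chlorophenyl member) and 0.0 kcal/mol (the cyclopentyl member): the difference goes from +1.4 kcal/mol to +1.3 kcal/mol, a change of 0.1 kcal/mol.

The count for this class covers 570 pairs built from 412 reactions: 0.1 kcal/mol is the median size of a difference's change, 0.1 kcal/mol that of a reaction energy's shift; in eight pairs out of ten the change is 0.2 kcal/mol or less; 315 pairs can be ranked at B3LYP/def2-SVP, and at B3LYP-D3(BJ)/def2-SVP the ranking is unchanged in 309, reversed in none and lost, as too close, in 6; that count includes this pair.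

Looking ahead to the next pair of this class, carry the difference at B3LYP/def2-SVP over unchanged; eight times out of ten the difference at B3LYP-D3(BJ)/def2-SVP lies within 0.2 kcal/mol of that; of the 315 ranked pairs the ranking survives in 309; here the difference is no steadier than a single reaction energy, whose median shift is 0.1 kcal/mol against 0.1 kcal/mol; what is measured is the change of level, not the error of either level.

For this pair the rule is off by 0.1 kcal/mol, a miss within the 0.2 kcal/mol that covers eight pairs in ten; the ranking is the same both times: the 4-chlorophenyl member lies lower at B3LYP/def2-SVP and at B3LYP-D3(BJ)/def2-SVP.

How often such an estimate holds was counted on some computed cases of the class; for further cases it may hold less often.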